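Which bonds have to be made and broken on the way through `C[C@@H:3]1[O:1][CH:2]=[C:4]1C1OCCO1>>C/[CH:3]=[C:4](\C1OCCO1)[CH:2]=[O:1]`? O1-C3 breaks. O1-C2 rises to a double bond, C4-C3 rises to a double bond, and C2-C4 drops to a single bond. Those four bonds are the whole change: no two atoms that stand apart in the reactant become bonded, and every hydrogen stays on the atom that carries it.

What are the two molecules? The reactant holds a four-membered ring of one oxygen and three carbons, with one carbon-carbon double bond inside that ring. The ring runs O1, C2, C4, C3 and back to O1, and the double bond lies between C2 and C4. The product has no four-membered ring. It is an open-chain aldehyde whose carbonyl group, C2 and O1, stands on C4, and C4 is doubly bonded to C3. Reactant and product are isomers.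

As drawn, from left to right, this step is a four-electron ring opening of a 2H-oxete.

What happens to the four reacting atoms? The break at O1-C3 leaves O1 bonded to C2 alone. In the product, O1-C2 is the carbon-oxygen double bond of the aldehyde, and C4-C3 is the carbon-carbon double bond of the chain. The four atoms stay linked as one chain, with O1 at one end and C3 at the other, and C2-C4 is the single bond between the aldehyde carbon and the alkene.

What do the reacting atoms carry? C3 bears a methyl group and one hydrogen. C2 bears one hydrogen, and O1 bears nothing beyond its ring bonds. C4 has no hydrogen; it bears a dioxolane ring, joined through the acetal carbon that stands between the two ring oxygens. That ring is five-membered, and it passes through the step unchanged.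

What becomes of the stereochemistry? C3 is a stereocentre in the reactant and an alkene carbon in the product. The product is drawn with a defined alkene geometry, in which the methyl group on C3 and the dioxolane ring on C4 stand on the same side of the double bond, and the aldehyde group stands on the opposite side.

Counted from the minimum at the reactant end of the path, the energies are electronic, at B3LYP-D3(BJ)/def2-SVP in the gas phase; how far a bond has come is measured by the share made of its change in Wiberg bond order from end to end of the path. 22.9 kcal/mol up to the saddle point, -25.2 kcal/mol from end to end of the path. The saddle point in numbers: O1-C3 1.99 Å (bond order 0.52). The 209 steps of its class, computed alike, have a median of 48% for how far the breaking bond has come at the saddle point, and eight of ten lie between 45% and 57%; here it is 46%: this step lies at the lower edge of that span, within a point of its end. Halved at the median of their reaction energies, -27.6 kcal/mol, these steps show a median of 48% at the saddle points of the more downhill half and of 50% in the other half: 2 points apart, the more downhill half the less far along, but step by step the tie is weak (a correlation of +0.23 between reaction energy and progress; under +0.50): in this class the two halves do not part clearly; this step is of the less downhill half. Three classes, computed alike and ordered by their median reaction energies, each with that median and, behind it, the median of how far the bonds have come at its saddle points: 120 steps of the kind a 1,3-dipolar cycloaddition of an azomethine imine to an alkene: -37.5 kcal/mol, 31%; this step's own class, 209 steps: -27.6 kcal/mol, 48%; 210 steps of the kind a Diels-Alder reaction of an azine with an alkene: -7.0 kcal/mol, 42%. Eight of ten or more of the steps of this step's class keep within 9 points of its median; allow for as much on a next step of the class. At the more reliable ωB97M-V/def2-TZVP the median reaction energy for the Diels-Alder reaction of an azine with an alkene would be about -13 kcal/mol in place of -7.0 kcal/mol.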